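I start with the drawing. `C[N+:3](C)([CH2:2][CH3:9])[CH-:7][c:8]1ccccn1>>[CH2:9]=[CH2:2].C[N:3](C)[CH2:7][c:8]1ccccn1` N3 is the centre of it. N3 carries a positive formal charge and holds two methyl groups, an ethyl group through C2, and C7. C7 carries the negative formal charge and one hydrogen of its own, and it is bonded to C8, a carbon of a pyridine ring that stands next to the ring nitrogen. C2 is joined to C9, the methyl end of the ethyl group, and H9 is one of the hydrogens on C9.

Now I list what has to change. H9-C9 breaks. H9-C7 forms. C2-N3 breaks. C9-C2 rises to a double bond. Two bonds break and one forms. The atoms in play are H9, C9, C2, N3 and C7. On the right of the arrow, the two carbons of the ethyl group have left as ethene, N3 has lost its positive formal charge, and C7 has lost its negative one and now holds two hydrogens.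

The step drawn here, read from left to right, is an alpha',beta elimination of a free ammonium ylide over five centres, the ylide carbon taking the beta hydrogen, giving an alkene and a tertiary amine.

Three things stay open. How high is the climb from the ylide to the saddle point? How much does that number move when the same geometries go to other levels? And where does the step end in energy?

The word barrier alone names no single number. I fix the convention now. Energies are given in electronic energy at ωB97M-V/def2-TZVP//B3LYP-D3(BJ)/def2-SVP in the gas phase, unless something else is named, and a barrier is counted from the reactant at its lowest located minimum.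

The calculation finds a barrier in electronic energy above the reactant at its lowest located minimum at ωB97M-V/def2-TZVP//B3LYP-D3(BJ)/def2-SVP in the gas phase that comes to 25.9 kcal/mol.

I keep the geometries and change the level. On the geometries optimised at B3LYP-D3(BJ)/def2-SVP, the saddle point's and those of the minima on both sides, the barrier in electronic energy above the reactant at its lowest located minimum in the gas phase comes to 17.4 kcal/mol at B3LYP-D3(BJ)/def2-SVP, 25.9 kcal/mol at M06-2X/def2-TZVP, 20.5 kcal/mol at PBE0-D3(BJ)/def2-TZVP, 24.2 kcal/mol at ωB97X-D/6-311+G(d,p) and 25.9 kcal/mol at ωB97M-V/def2-TZVP.

I want each shift on its own now, with the level of the geometries as my reference. I go through them one at a time. Going from B3LYP-D3(BJ)/def2-SVP to M06-2X/def2-TZVP//B3LYP-D3(BJ)/def2-SVP, in electronic energy in the gas phase, raises the barrier, counted from the reactant at its lowest located minimum, by 8.5 kcal/mol. Next, going from B3LYP-D3(BJ)/def2-SVP to PBE0-D3(BJ)/def2-TZVP//B3LYP-D3(BJ)/def2-SVP, in electronic energy in the gas phase, raises the barrier, counted from the reactant at its lowest located minimum, by 3.1 kcal/mol. Then, going from B3LYP-D3(BJ)/def2-SVP to ωB97X-D/6-311+G(d,p)//B3LYP-D3(BJ)/def2-SVP, in electronic energy in the gas phase, raises the barrier, counted from the reactant at its lowest located minimum, by 6.8 kcal/mol.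

That leaves the far end of the path, with ethene and the amine apart from the ring of bonds I started with.

The step has a -17.1 kcal/mol reaction energy in electronic energy between the minima at the two ends of the path at B3LYP-D3(BJ)/def2-SVP in the gas phase.

It also shows a -18.7 kcal/mol reaction energy in electronic energy between the minima at the two ends of the path at ωB97M-V/def2-TZVP//B3LYP-D3(BJ)/def2-SVP in the gas phase.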